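We start at the reactant end of the path, with the molecule as it stands on the board: `C/[C:7](=[N:4]/[CH:9]=[CH2:5])[NH:3][OH:1]>>[H]/[N:3]=[C:7](C)\[N:4]=[CH:9]/[CH2:5][OH:1]`. Let us walk along the left-hand structure atom by atom. C7 carries a methyl group and has two nitrogen neighbours. To N4 it is joined by a double bond, to N3 by a single bond. N4 goes on to C9, and C9 is doubly bonded to C5, a methylene end. N3 holds one hydrogen and the hydroxyl oxygen O1.

Now the right-hand structure. O1 is bonded to C5, N3 keeps its hydrogen and O1 keeps its own. Reading across the arrow, C5-O1 forms and O1-N3 breaks. Four further bonds change their order in the drawing. C5-C9 drops to a single bond and C9-N4 rises to a double bond. C7-N4 drops to a single bond and C7-N3 rises to a double bond. The methyl group on C7 stands outside this list. At the transition state the reacting atoms form a ring of six atoms: O1, N3, C7, N4, C9 and C5.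

We now bring in the calculation. For everything that comes, the level is B3LYP-D3(BJ)/def2-SVP in the gas phase and the energies are given in electronic energy, unless something else is named; a barrier is counted from the minimum at the reactant end of the path. Also, the bond orders are of Wiberg's kind, in the IAO basis. The path runs in one stage.

We look at O1 and its two partners, C5 and N3. What distances and bond orders do C5-O1 and O1-N3 have near the start of the stretch? At 1% of the stretch of the path in which the bonds change the electronic energy at B3LYP-D3(BJ)/def2-SVP in the gas phase is 29.4 kcal/mol above the minimum at the reactant end of the path, with C5-O1 at 2.37 Å (bond order 0.05), O1-N3 at 1.53 Å (0.93).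

Where does the transition state lie? The transition state lies at 45% of the stretch of the path in which the bonds change, and judged by how far the bond changes have come, the transition state is central. How high is the climb to that point? The calculation gives a 54.9 kcal/mol barrier in electronic energy above the minimum at the reactant end of the path at B3LYP-D3(BJ)/def2-SVP in the gas phase. Beside it stands a 61.7 kcal/mol barrier in electronic energy above the minimum at the reactant end of the path at ωB97M-V/def2-TZVP//B3LYP-D3(BJ)/def2-SVP in the gas phase.

We turn again to O1, C5 and N3, on the other side of the saddle point. What do C5-O1 and O1-N3 show there? At 77% of the stretch of the path in which the bonds change the electronic energy at B3LYP-D3(BJ)/def2-SVP in the gas phase is 32.1 kcal/mol above the minimum at the reactant end of the path, with C5-O1 at 1.84 Å (bond order 0.82), O1-N3 at 2.10 Å (0.10). The point at 77% of that stretch is not the path's end: its energy stands 64.7 kcal/mol above the minimum at the product end of the path. For the step as a whole, the calculation finds a reaction energy in electronic energy between the minima at the two ends of the path at B3LYP-D3(BJ)/def2-SVP in the gas phase that comes to -32.6 kcal/mol.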